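The step is drawn as `CC(C)[N+:4](=[CH2:6])[CH-:3]/[C:1](C)=[C:5](/C)[CH3:10]>>CC(C)[N:4]([CH3:6])/[CH:3]=[C:1](/C)[C:5](C)=[CH2:10]`. On the left, N4 carries an isopropyl group and the formal positive charge, and it is double-bonded to the methylene carbon C6. Its other neighbour, C3, bears one hydrogen and the formal negative charge. C3 is joined to C1, which has a methyl group, and C1 is double-bonded to C5. C5 holds a methyl group of its own and also the methyl carbon C10, which carries H10. As drawn, from left to right, this step is a [1,6] shift of hydrogen from a methyl group, cis to the dipole on the far carbon of the vinyl group, to the methylene end of a vinyl azomethine ylide, giving an N-methyl-1-aminodiene.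

As drawn, H10-C6 forms and H10-C10 breaks. C10-C5 rises to a double bond, C5-C1 drops to a single bond, C1-C3 rises to a double bond and N4-C6 drops to a single bond. The product carries no formal charge. How far has H10 travelled at the saddle point? Has one of its two bonds come further than the other? What happens to the charge on this hydrogen? How high is the climb, and where does the step end?

For scale, the calculation has H10-C10 measuring 1.12 Å at the reactant end of the path and H10-C6 measuring 1.11 Å at the product end of the path. The saddle point, with a single imaginary frequency of 833i cm-1, has lengths of 1.53 Å for H10-C6 and 1.27 Å for H10-C10 at the transition state. Bond orders are Wiberg bond orders in the IAO basis and charges are IAO charges, at B3LYP-D3(BJ)/def2-SVP. The two bonds to the moving hydrogen stand as H10-C6 with a bond order of 0.34 at the transition state and H10-C10 with a bond order of 0.59. H10-C6 has made 33% of its change in bond order, and H10-C10 has made 35% of its change in bond order. H10-C10 and H10-C6 are about equally far along at the transition state. This is an early transition state, and along the path the bonds change in one stage. The heavy-atom frame carries C1-C3 with a bond order of 1.37 at the transition state and N4-C6 with a bond order of 1.23. As for the charge in transit, the calculation has H10 with a charge of 0.13 e at the reactant end of the path and H10 with a charge of 0.13 e at the transition state.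

Now the energy. The setting, unless another is named: electronic energy, ωB97M-V/def2-TZVP//B3LYP-D3(BJ)/def2-SVP, the gas phase, with a barrier measured from the reactant at its lowest located minimum. The climb to the saddle point comes out as a 6.8 kcal/mol barrier at ωB97M-V/def2-TZVP//B3LYP-D3(BJ)/def2-SVP in the gas phase, in electronic energy, above the reactant at its lowest located minimum. The step ends with a reaction energy of -25.4 kcal/mol at ωB97M-V/def2-TZVP//B3LYP-D3(BJ)/def2-SVP in the gas phase, in electronic energy, between the reactant and the product, each at its lowest located minimum.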